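Problem. A methyl amidine that carries an amide group gives up dihydrogen: `NC(=O)/[C:9](=[N:2]/[CH3:6])[NH2:3]>>[H]/[N:3]=[C:9](\C(N)=O)[N:2]=[CH2:6].[H][H]`. How high is the barrier above the reactant, and where between the two sides does the saddle point stand, toward the reactant, in the middle or toward the products? The energies at ωB97X-D3/def2-TZVP are electronic energies in the gas phase, each side as the set optimised it, the molecules of a side together as one complex: the energies and the saddle point come from the data set of Grambow, Pattanaik and Green, which checked that the motion of the imaginary mode fits the bonds that change and reports no path followed down from the saddle point. Ours, at B3LYP-D3(BJ)/def2-SVP on the set's geometries, are the bond orders (Wiberg, IAO basis), the IAO charges and any energy named at that level.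

Solution. Read the drawn structures. H6 sits on the methyl carbon C6 and H3 on the amino nitrogen N3. C6-H6 breaks, N3-H3 breaks, and H6-H3 forms. Between C6 and N3 the double bonds shift: C6-N2 rises to a double bond, N2-C9 drops to a single bond, and C9-N3 rises to a double bond. The reacting atoms H6, C6, N2, C9, N3 and H3 close a ring of six at the transition state.

What would one expect from the structures alone? The forecaster reasoned that H3 is protic and that H6 would leave with hydride character. It thought this polar match should ease the step against a four-centre loss of dihydrogen. The forecaster judged a methyl hydrogen a poor hydride donor and the amidine hydrogen only weakly acidic. It expected little net effect from the amide group, and it expected a very high barrier. The forecaster assumed an energy-consuming step, so the two hydrogens should be close but not as close as in dihydrogen itself. The bond from N3 to H3 should be clearly stretched.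

For the climb, the calculation finds a barrier of 67.7 kcal/mol above the reactant. On that height, the blind forecast of 86.0 kcal/mol for the barrier lies 18.3 kcal/mol over the calculated value. The balance of the step is a 45.2 kcal/mol reaction energy, and the way back has a reverse barrier of 22.5 kcal/mol above the products' complex.

Next, the geometry. The optimised saddle point has H6-H3 at 0.88 Å and C6-H6 at 1.70 Å and N3-H3 at 1.50 Å at the transition state. The forecast of 0.95 Å for H6-H3 is 0.07 Å longer than the calculated value and counts as a hit. For the bond to nitrogen, the forecast of 1.40 Å for N3-H3 is 0.10 Å shorter than the calculated value and counts as a hit.

How far have the bonds come? On average the three forming and breaking bonds stand at 65% of their change in bond order. On the two breaking bonds: at the transition state, C6-H6 and N3-H3 are about equally far along. As to position, the saddle point is late.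

Answer: a barrier of 67.7 kcal/mol above the reactant at ωB97X-D3/def2-TZVP; a late transition state.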